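`Cl[C:8]([CH:4]=[CH2:2])=[CH2:6].CC(=O)/[CH:3]=[CH:1]/Cl`

On seeing the two structures, the forecaster thought of a ring closure in a single pass through a cyclic transition state. The forecaster reasoned that the acetyl group should make the double bond of the ketone ready to take up electrons from the four-carbon chain of the other molecule. It reasoned that this readiness should gather on C1, the carbon remote from the carbonyl group, and that C3 should be the weaker end. On the other molecule, the forecaster argued that the chlorine on C8 should push the donating ability toward C6. From that pairing it expected C6-C1 to be the tighter of the two contacts at the saddle point, and it expected C2-C3 to remain the longer one. The forecaster thought the chlorine on C1 might stretch C6-C1 slightly. For the height of the climb it expected an ordinary value for a ring closure of this kind, somewhat raised by the exo arrangement. For the look of the saddle point, the forecaster guessed a central transition state.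

Before any number, the drawn structures deserve a plain reading. To fix the names, partner A is `[CH2:2]=[CH:4][C:8](=[CH2:6])Cl`, which bears C2, C4, C6 and C8, and partner B is `CC(=O)/[CH:3]=[CH:1]/Cl`, which bears C1 and C3. In partner A, C2 and C6 are the two methylene ends, C4 and C8 are the inner carbons, and C8 carries a chlorine. In partner B, C3 carries the acetyl group and C1 carries a chlorine. The product `CC(=O)[C@H:3]1[CH2:2][CH:4]=[C:8](Cl)[CH2:6][C@@H:1]1Cl` is a six-membered carbon ring. C2-C3 forms and C6-C1 forms. C4-C8 rises to a double bond. C2-C4 drops to a single bond, C8-C6 drops to a single bond, and C3-C1 drops to a single bond. At the saddle point the reacting atoms form a ring of six atoms, in the exo arrangement.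

Now to the geometry that the calculation delivers. The contact on the acetyl side of partner B comes out with C2-C3 measuring 2.47 Å at the transition state. The forecast of 2.48 Å for C2-C3 was 0.01 Å too long, which counts as a hit. The other contact, at the carbon of partner B that bears chlorine, appears in the optimised structure as C6-C1 measuring 2.09 Å. On that distance, the forecast of 2.12 Å for C6-C1 was 0.03 Å too long, which counts as a hit. For scale, the finished ring has C2-C3 measuring 1.54 Å at the product end of the path and C6-C1 measuring 1.53 Å. The motion across the saddle point belongs to a single imaginary frequency of 477i cm-1, and of the stretching of the two forming bonds in the imaginary mode, C6-C1 makes up 71%.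

How does charge move between the two molecules? The orbital energies speak to the direction: the gap from the HOMO of partner A to the LUMO of partner B at B3LYP-D3(BJ)/def2-SVP, 4.8 eV, is smaller than the gap from the HOMO of partner B to the LUMO of partner A at B3LYP-D3(BJ)/def2-SVP, 5.8 eV. A word on bookkeeping is needed here: the charges are IAO charges and the bond orders are of Wiberg's kind, in the IAO basis, at B3LYP-D3(BJ)/def2-SVP. By that count, partner A has given up 0.12 e of charge at the transition state.

How high is the climb? As to conventions, what follows is electronic energy at ωB97M-V/def2-TZVP on geometries from B3LYP-D3(BJ)/def2-SVP in the gas phase wherever nothing else is named, with each barrier counted from the separated molecules. The computed saddle point stands for a barrier in electronic energy above the separated molecules at ωB97M-V/def2-TZVP//B3LYP-D3(BJ)/def2-SVP in the gas phase that comes to 17.7 kcal/mol. Set against this value, the blind forecast of 20.5 kcal/mol for the barrier in electronic energy above the separated molecules at ωB97M-V/def2-TZVP//B3LYP-D3(BJ)/def2-SVP in the gas phase was 2.8 kcal/mol too high. The closed ring then corresponds to a reaction energy in electronic energy between the separate, relaxed molecules of the two sides at ωB97M-V/def2-TZVP//B3LYP-D3(BJ)/def2-SVP in the gas phase that comes to -49.0 kcal/mol.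

What remains is how far the bonds have come at the top of the climb. For the two new contacts, C2-C3 stands at 26% of its change in bond order at the transition state, and C6-C1 stands at 44% of its change in bond order. The old double bonds of partner A show a bond order of 1.59 for C2-C4 and a bond order of 1.43 for C8-C6, while the bond between the inner carbons shows a bond order of 1.32 for C4-C8. The double bond of partner B shows a bond order of 1.41 for C3-C1. Over the pair of new bonds, the two forming bonds have made 35% of their change in bond order on average. Regarding the place of the saddle point along the way, the blind forecast that the transition state would be central does not hold: the transition state is early.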